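`CO[B:7](OC)[C@H:8]1[CH:3]=[CH:2][CH:1]=[C:5]1C(F)F>>CO[B:7](OC)[C@@:5]1(C(F)F)[CH:8]=[CH:3][CH:2]=[CH:1]1`

`CO[B:7](OC)[C@H:8]1[CH:3]=[CH:2][CH:1]=[C:5]1c1ccncc1>>CO[B:7](OC)[C@@:5]1(c2ccncc2)[CH:8]=[CH:3][CH:2]=[CH:1]1`

Read from left to right, both reactions drawn here are of one class: each is a [1,5]-sigmatropic shift of a boryl group around a cyclopentadiene ring.

A single substituent separates the two reactants: on C5, the difluoromethyl member carries a difluoromethyl group and the 4-pyridyl member a pyridine ring joined through its carbon para to the nitrogen. Every other atom is common to both. Each reactant is a cyclopentadiene, a five-membered carbon ring with two double bonds, and each bears a dimethoxyboryl group, a boron atom with two methoxy groups. Going round the ring, the atoms are C8, C3, C2, C1 and C5, and C5 is bonded directly to C8. In the reactants, C8 is the saturated ring carbon, holding one hydrogen and B7.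

In both reactions B7-C5 forms and B7-C8 breaks, and the boryl group shifts from C8 to its neighbour C5. Within the ring, C5-C1 drops to a single bond, C2-C3 drops to a single bond, C8-C3 rises to a double bond and C1-C2 rises to a double bond. The changed group sits directly on C5, the ring carbon that acquires the bond to boron. Each product is again a cyclopentadiene, with C5 as its saturated ring carbon, holding both B7 and the changed group, and with C8 as a doubly bonded ring carbon that holds its one hydrogen.

For either member a barrier is the height above the reactant at its lowest located minimum; no lower barrier is named where the two lie within 1.0 kcal/mol; the geometries come from B3LYP-D3(BJ)/def2-SVP for both levels; electronic energy and the gas phase apply to every barrier here.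

The difluoromethyl member's barrier stands at 20.5 kcal/mol and the 4-pyridyl member's at 22.4 kcal/mol at B3LYP/def2-SVP: the difluoromethyl member has the lower barrier, by 1.9 kcal/mol.

At B3LYP-D3(BJ)/def2-SVP the calculation gives 20.5 kcal/mol for the difluoromethyl member and 21.9 kcal/mol for the 4-pyridyl member, a gap of 1.4 kcal/mol with the difluoromethyl member as the lower.

The barriers move by 0.0 kcal/mol for the difluoromethyl member and by -0.5 kcal/mol for the 4-pyridyl member between B3LYP/def2-SVP and B3LYP-D3(BJ)/def2-SVP; the gap, the 4-pyridyl member's barrier less the difluoromethyl member's, goes from +1.9 kcal/mol to +1.4 kcal/mol: a move of 0.5 kcal/mol.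

For the 71 pairs counted in this class, which 53 reactions make up, the median size of a barrier's move is 0.5 kcal/mol, that of a gap's move 0.3 kcal/mol; 0.7 kcal/mol or less is the move of eight gaps in ten; 38 of the pairs have a gap that is called at B3LYP/def2-SVP: at B3LYP-D3(BJ)/def2-SVP the order is kept in 35 of these, turned round in none and too close to call in 3; this pair is among those counted.

Turning to a further pair of the class, take the gap at B3LYP/def2-SVP as the estimate of the gap at B3LYP-D3(BJ)/def2-SVP, usually to within 0.7 kcal/mol; the barriers themselves move somewhat further: 0.5 kcal/mol in the median against 0.3 kcal/mol, less than twice as far; these numbers are on the change of level alone, not on how true either level is.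

With 0.5 kcal/mol, the move of this pair's gap lies within the allowance of 0.7 kcal/mol; the order of the two holds, with the difluoromethyl member the lower at B3LYP/def2-SVP as at B3LYP-D3(BJ)/def2-SVP.

How often such an estimate holds was counted on some computed cases of the class; for further cases it may hold less often.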